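Two bonds have to form, and the labelled reaction names them: `COC(=O)[CH:1]=[N+:4]=[N-:5].Clc1ccc(C[C:9]#[CH:8])cc1>>COC(=O)[C@@H:1]1[N:4]=[N:5][C:9](Cc2ccc(Cl)cc2)=[CH:8]1`. C1-C8 and N5-C9 are the new bonds as drawn here. Nothing has to break outright. C1-N4 drops to a single bond. C8-C9 drops from a triple bond to a double bond.

Now I read the two molecules. In `COC(=O)[CH:1]=[N+:4]=[N-:5]`, C1 carries the ester group and one hydrogen, N4 stands in the middle of the chain, and N5 stands at its end. In `Clc1ccc(C[C:9]#[CH:8])cc1`, C9 carries the chlorobenzyl group and C8 carries one hydrogen. C1 and N5 are the two ends of one partner. C8 and C9 are the two ends of the triple bond in the other. Either way a ring of five atoms closes, made of C1, N4, N5 and the two alkyne carbons.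

That is the fork. On the substituted carbon at nitrogen path, C9 binds N5 and C8 binds C1. The product is `COC(=O)[C@H:1]1[CH:8]=[C:9](Cc2ccc(Cl)cc2)[N:5]=[N:4]1`. In that ring, C1 is bonded to C8 and N4, and C9 is bonded to N5 and C8. On the substituted carbon at carbon path, the pairs swap. C1-C9 and N5-C8 are the new bonds, and the product is `COC(=O)[C@H:1]1[N:4]=[N:5][CH:8]=[C:9]1Cc1ccc(Cl)cc1`. C1-N4 drops to a single bond here too, and C9-C8 drops to a double bond. The ester group stays on C1 in both products, and the chlorobenzyl group stays on C9.

I have my questions now. How far have the new bonds come at each transition state? How high is each barrier? Which path has the lower one? How do the two reaction energies compare?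

I need a yardstick for the bonds. The bond orders are of Wiberg's kind, in the IAO basis, at B3LYP-D3(BJ)/def2-SVP.

I start with the substituted carbon at nitrogen path. Its reacting atoms form a ring of five atoms at the transition state, and the shape is s-trans at the carbonyl group on C1. The optimised structure has C1-C8 at 2.20 Å and N5-C9 at 2.25 Å at the transition state of the substituted carbon at nitrogen path. How far along are these two bonds? C1-C8 has covered 32% of the way to its product bond order, and N5-C9 has covered 27% of the way to its product bond order.

I move to the substituted carbon at carbon path. Its transition state also has a ring of five reacting atoms, and it is s-trans as well. The computed structure has C1-C9 at 2.24 Å and N5-C8 at 2.21 Å at the transition state of the substituted carbon at carbon path. The same question comes next. C1-C9 has covered 31% of the way to its product bond order, and N5-C8 has covered 28% of the way to its product bond order.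

Both structures are in place, so I turn to the energies. Both paths start from the same two molecules. I fix the terms once: here the level is ωB97M-V/def2-TZVP//B3LYP-D3(BJ)/def2-SVP in the gas phase, energies are told in electronic energy and a barrier is measured from the separated molecules, save where something else is named. In the calculation, going from the substituted carbon at nitrogen path to the substituted carbon at carbon path lowers the barrier in electronic energy above the separated molecules at ωB97M-V/def2-TZVP//B3LYP-D3(BJ)/def2-SVP in the gas phase by 1.5 kcal/mol, from 19.2 kcal/mol to 17.7 kcal/mol. The substituted carbon at carbon path is favoured over the substituted carbon at nitrogen path, of the paths computed.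

Where do the two transition states stand on their paths? The transition state is early in both paths.

Now the two products. The reaction energy in electronic energy between the separate, relaxed molecules of the two sides at ωB97M-V/def2-TZVP//B3LYP-D3(BJ)/def2-SVP in the gas phase on the substituted carbon at carbon path, -50.2 kcal/mol, is lower than that on the substituted carbon at nitrogen path, -49.0 kcal/mol.

One more question remains. What do the barriers come to at the level used for the geometries? The barrier in electronic energy above the separated molecules at B3LYP-D3(BJ)/def2-SVP in the gas phase on the substituted carbon at nitrogen path, 14.3 kcal/mol, is higher than that on the substituted carbon at carbon path, 12.8 kcal/mol.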